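Which groups sit on or next to the reacting atoms of `C[N+:9](=[NH:7])[NH-:3].[CH2:4]=[CH2:6]>>C[N:9]1[NH:7][CH2:4][CH2:6][NH:3]1`? The one carbon group is a methyl group on N9, the central atom of the three-nitrogen chain. N7 and N3, at the chain ends, carry one hydrogen each, while C4 and C6 carry two hydrogens each, and the alkene has no substituent.

The step drawn here, read from left to right, is a 1,3-dipolar cycloaddition of an azimine to an alkene.

Where do the formal charges stand? As drawn, N9 bears the positive charge and N3 the negative charge, and a double bond joins N7 to N9.

Which bonds change? Two bonds form: N7-C4 and N3-C6. N7-N9 drops to a single bond, and C4-C6 drops to a single bond.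

What is new in the product? The product `C[N:9]1[NH:7][CH2:4][CH2:6][NH:3]1` holds a new five-membered ring and carries no formal charge, with N9 now bearing three single bonds.

B3LYP-D3(BJ)/def2-SVP for energies, geometries and harmonic frequencies alike, ideal gases at 298.15 K and 1 atm each; in this class two molecules meet at the saddle point, and barriers count from the separated molecules. A free energy of activation holds more than the electronic barrier: the changes in zero-point energy and thermal enthalpy, and the entropy change times minus the temperature. The electronic barrier of this step, 10.7 kcal/mol, becomes 24.9 kcal/mol in free energy: the correction amounts to +14.2 kcal/mol. Taken alone the entropy term amounts to +13.3 kcal/mol; joining two freely moving molecules into one unit at the saddle point trades translation and rotation for vibration. 198 steps of the class are counted: their median correction is +15.4 kcal/mol, and four of five run from +14.1 kcal/mol to +16.4 kcal/mol; this step's correction lies inside that range. For a further step of the class: its electronic barrier plus 15.4 kcal/mol, margin 1.3 kcal/mol: enough in at least four of five counted steps. Tried on this step: 10.7 kcal/mol and 15.4 kcal/mol add up to 26.1 kcal/mol; the calculation gives 24.9 kcal/mol: 1.2 kcal/mol off, inside the margin.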